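The bonds that change stand in `C[N:1](C)[O:4][CH2:2]O>>C[N+:1](C)([O-:4])[CH2:2]O`: C2-N1 forms and C2-O4 breaks. The class of this step gathers steps that start from one molecule, drawn from two public data sets and recomputed at one level, in each of which, as here, a carbon-nitrogen bond forms and a carbon-oxygen bond breaks. Of a structure only the changing bonds, and which of them have an atom in common, decide on membership; 10 non-hydrogen atoms is the largest member's size.

The reactant is a neutral open chain with a branch at nitrogen. N1 carries three single bonds, two to methyl groups and one to O4. O4 is a bridging oxygen, bonded to N1 on one side and to C2 on the other. C2 is a methylene carbon, and besides O4 and its two hydrogens it bears a hydroxyl group, which puts two oxygen atoms on this one carbon. In the drawing, C2 and N1 stand one atom apart, with O4 between them, and the two changing bonds have C2 in common. The hydroxymethyl group, C2 with its hydroxyl and its two hydrogens, is the unit that changes partner: it hangs on O4 on the left of the arrow and on N1 on the right. The product is an amine oxide. N1 now bears four single bonds and a formal positive charge, O4, bonded to N1 alone, bears a formal negative charge, and C2 now has N1, the hydroxyl group and its two hydrogens around it.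

B3LYP-D3(BJ)/def2-SVP for energies, geometries and harmonic frequencies alike, an ideal gas at 298.15 K and 1 atm; in this class one molecule passes through the saddle point, and barriers count from the minimum at the reactant end of the path. A Gibbs free energy of activation adds to the electronic barrier the changes in zero-point energy, thermal enthalpy and, times minus the temperature, entropy. In free energy the barrier of this step reads 68.5 kcal/mol, in electronic energy 69.8 kcal/mol: they differ by the correction, -1.3 kcal/mol. In the 111 steps counted for this class the median correction is -1.6 kcal/mol, four in five from -2.4 kcal/mol to -0.5 kcal/mol; this step's correction lies inside that range. Taking 1.6 kcal/mol off the electronic barrier of each of these steps gave the one in free energy to within 1.1 kcal/mol in at least four cases in five: the margin to keep. Tried on this step: 69.8 kcal/mol with 1.6 kcal/mol taken off comes to 68.2 kcal/mol; the calculation gives 68.5 kcal/mol: 0.3 kcal/mol off, inside the margin.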